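In `C/[CH:6]=[N:1]/N.[H]/N=[C:2](/C)[OH:9]>>[H]/N=[C:2](/C)[N:1](N)[CH:6](C)[OH:9]` the bonds C2-N1 and O9-C6 have to be made and C2-O9 has to be broken: how far apart do two kinds of calculation place the barrier of this step, where does the step stand among its like, and what is to be allowed for on a next step of that kind?

Sorted by what happens to the bonds, this step stands with steps that start from two molecules, from a public data set, recomputed alike, in which likewise a carbon-nitrogen bond forms, a carbon-oxygen bond forms, a carbon-oxygen bond breaks and a carbon-nitrogen double bond becomes a single bond. For the class it counts which bonds change and which of them share an atom, nothing else in the molecules; no member has more than 10 non-hydrogen atoms.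

One reactant is a hydrazone: C6 carries a methyl group and a hydrogen and stands double-bonded to N1, and N1 carries an amino group. The other reactant is an imidic acid: C2 carries a methyl group and the hydroxyl oxygen O9 and stands double-bonded to an imino nitrogen that bears a hydrogen. C6-N1 drops to a single bond. At the saddle point the reacting atoms C2, N1, C6 and O9 form a ring of four atoms. The product holds the new bonds C2-N1 and O9-C6: C2 now bears N1 beside its imino nitrogen and methyl group, N1 bears C2, C6 and the amino group, and C6 bears the hydroxyl oxygen O9, a methyl group and a hydrogen.

Electronic energies in the gas phase, barriers from the separated molecules; both levels on geometries from B3LYP-D3(BJ)/def2-SVP. The barrier of this step: 64.6 kcal/mol at M06-2X/def2-TZVP; 62.3 kcal/mol at ωB97M-V/def2-TZVP; the move, -2.3 kcal/mol. Of its class 70 steps are computed alike: for them that move has a median of -2.6 kcal/mol, and eight of ten lie between -3.7 kcal/mol and -1.7 kcal/mol: this step lies inside that span. The rule to carry over to a next step of this class computed alike: barrier at M06-2X/def2-TZVP plus the class's median gives the barrier at ωB97M-V/def2-TZVP, within 1.1 kcal/mol for eight of ten or more of the steps counted. With nothing added this step's barriers at M06-2X/def2-TZVP and at ωB97M-V/def2-TZVP lie 2.3 kcal/mol apart; with the median added the sum reads 62.0 kcal/mol and misses by 0.3 kcal/mol: within the allowance. This step is one of the 70 steps counted.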